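I take the drawing as it stands: `CO[C:6](=[CH2:4])[O:3][CH2:7][C:8]#[C:5]C1CCC1>>CO[C:6]([CH2:4][C:5](C1CCC1)=[C:8]=[CH2:7])=[O:3]`.

The forecaster thought about the driving force at once. It reasoned that a weak carbon-oxygen single bond and an enol-type double bond would be traded for an ester carbonyl and a carbon-carbon single bond. It concluded that the step should be clearly exothermic. It judged that the transition state should therefore sit early on the path.

As drawn, from left to right, this step is a propargyl Claisen-type [3,3]-sigmatropic rearrangement to an allene.

Now I read the atoms one by one. On the left, C6 carries the methoxy group and the methylene C4, and it is joined to O3. O3 is joined to the methylene C7, and C7 is joined to C8. C8 and C5 share the triple bond. C5 bears the cyclobutyl ring, a ring of four carbons. On the right, C6 belongs to the ester group and O3 is its carbonyl oxygen. C5, C8 and C7 make up the allene. C4-C5 forms. O3-C7 breaks. The reacting atoms O3, C6, C4, C5, C8 and C7 form a ring of six atoms at the transition state. I commit to that map and go on.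

The forecaster reasoned that the methoxy oxygen would push electron density onto C4. It thought that this push should lower the barrier. It pictured a loose transition state as well. It expected O3-C7 to be far along in breaking and C4-C5 to be still long.

Now I turn to the calculation. What kind of path do I have? The path runs in one stage. The saddle point carries a single imaginary frequency of 491i cm-1.

I take the forming bond next. My yardstick is C4-C5 at 1.52 Å at the product end of the path. The optimised structure has C4-C5 at 2.28 Å at the transition state. The forecast of 2.25 Å for C4-C5 proved 0.03 Å too short, which counts as a hit.

Now the breaking bond. It begins as O3-C7 at 1.44 Å at the reactant end of the path. The computed saddle geometry has O3-C7 at 1.74 Å at the transition state. The forecast of 1.98 Å for O3-C7 proved 0.24 Å too long.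

Which motion carries the crossing? C4-C5 makes up 42% of the stretching of the two forming and breaking bonds in the imaginary mode, and O3-C7 makes up 58% of the stretching of the two forming and breaking bonds in the imaginary mode.

Lengths alone leave me short, so I want bond orders too. Bond orders are Wiberg bond orders in the IAO basis and charges are IAO charges, at B3LYP-D3(BJ)/def2-SVP. The reacting pair shows a C4-C5 bond order of 0.28 at the transition state and an O3-C7 bond order of 0.57. Around the ring I find a C6-O3 bond order of 1.28, a C7-C8 bond order of 1.31 and a C4-C6 bond order of 1.47. The drawn triple bond stands at a C8-C5 bond order of 2.40.

How far has each reacting bond come? C4-C5 has covered 29% of the way to its product bond order. For the breaking bond, O3-C7 has covered 38% of the way to its product bond order. Now I put the two on one scale: the two forming and breaking bonds have made 33% of their change in bond order on average. As for the position on the path, the blind forecast that the transition state would be early holds: this is an early transition state.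

Charges come next, and I keep each atom beside its own starting value. The breaking bond starts from O3 with a charge of -0.37 e at the reactant end of the path and C7 with a charge of -0.05 e. Its two atoms then carry O3 with a charge of -0.42 e at the transition state and C7 with a charge of -0.10 e.

Now I need energies, and I fix their meaning once: unless the sentence names something else, read every energy as enthalpy at ωB97M-V/def2-TZVP on geometries from B3LYP-D3(BJ)/def2-SVP in the gas phase and every barrier as measured from the reactant at its lowest located minimum. How much does the whole step release? The calculation assigns it a -38.1 kcal/mol reaction energy at ωB97M-V/def2-TZVP//B3LYP-D3(BJ)/def2-SVP in the gas phase, in enthalpy, between the reactant and the product, each at its lowest located minimum.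

What does a continuum medium do to the climb? I try a polar medium and then a nonpolar one. Going from the gas phase to the SMD (solvation model based on density) continuum model of acetonitrile at B3LYP-D3(BJ)/def2-SVP, in electronic energy, moves the barrier, counted from the reactant at its lowest located minimum, by 0.6 kcal/mol: the two values count as about the same. Going from the gas phase to the SMD (solvation model based on density) continuum model of toluene at B3LYP-D3(BJ)/def2-SVP, in electronic energy, moves the barrier, counted from the reactant at its lowest located minimum, by 0.3 kcal/mol: the two values count as about the same.

One question remains, and it is how high the climb itself goes across the levels. The barrier in enthalpy above the reactant at its lowest located minimum in the gas phase, always with the saddle point and the minima on both sides as optimised at B3LYP-D3(BJ)/def2-SVP, comes to 19.1 kcal/mol at B3LYP-D3(BJ)/def2-SVP, 16.5 kcal/mol at B3LYP-D3(BJ)/6-31G(d), 24.0 kcal/mol at M06-2X/6-311+G(d,p), 20.8 kcal/mol at PBE0-D3(BJ)/def2-SVP and 23.5 kcal/mol at ωB97M-V/def2-TZVP. The blind forecast of 27.0 kcal/mol for the barrier in enthalpy above the reactant at its lowest located minimum at ωB97M-V/def2-TZVP//B3LYP-D3(BJ)/def2-SVP in the gas phase proved 3.5 kcal/mol too high.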